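`COc1cccc([C:4](=[O:6])[CH:3]=[C:2]=[O:10])c1.[CH:8]#[CH:1]>>COc1cccc(-[c:4]2[o:6][cH:8][cH:1][c:2](=[O:10])[cH:3]2)c1` is the 3-methoxyphenyl member, and `CC(=O)OC[C:4](=[O:6])[CH:3]=[C:2]=[O:10].[CH:8]#[CH:1]>>CC(=O)OC[c:4]1[o:6][cH:8][cH:1][c:2](=[O:10])[cH:3]1` is the acetoxymethyl member. One class holds both reactions shown: taken from left to right as drawn, either one is a [4+2] cycloaddition of an alpha-oxoketene with an alkyne to a 4H-pyran-4-one.

Same in both, and worth pinning down for later: the labelled chain and the partner. On the left stand two molecules. One is the oxoketene: C4 carries O6 as a ketone carbonyl and is bonded to C3, C3 is double-bonded to C2, and C2 is double-bonded to O10. The other is acetylene, with C8 triple-bonded to C1. On the right stands one molecule, the pyranone, with the ring O6, C8, C1, C2, C3, C4 and with O10 as the carbonyl oxygen on C2.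

New on the right, for both members: two bonds, O6-C8 and C2-C1. Nothing breaks outright; the rest is a rewriting of multiple bonds. O6-C4 drops to a single bond, C3-C2 drops to a single bond, and C4-C3 rises to a double bond. Between C8 and C1, the triple bond is now a double bond.

The changed group is the one on C4. In the 3-methoxyphenyl member, C4 is bonded directly to a benzene ring, and the methoxy group stands meta to C4 on that ring. In the acetoxymethyl member, C4 is bonded to a methylene carbon, which carries the acetate oxygen. On both sides, each group sits on C4, itself an atom whose bonds change. C4 is next to O6, one end of the new O6-C8 bond, and C3 stands between C4 and C2, one end of the new C2-C1 bond. The methoxy group and the acetate part lie further off.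

Right-hand side less left-hand side, taken between the separate, relaxed molecules of the two sides: that is either member's reaction energy; the four numbers rest on the structures optimised in the gas phase; reaction energies are ranked with their signs, the more negative being the lower, and not ranked at 1.0 kcal/mol or less apart; the four reaction energies are electronic energies, computed at B3LYP-D3(BJ)/def2-SVP. Taken in the gas phase, the reaction energy is -63.9 kcal/mol in the 3-methoxyphenyl member's case and -61.4 kcal/mol in the acetoxymethyl member's; the difference comes to 2.5 kcal/mol, and the lower value belongs to the 3-methoxyphenyl member. The 3-methoxyphenyl member's reaction energy in a conductor-like polarizable continuum model of acetonitrile amounts to -63.1 kcal/mol, the acetoxymethyl member's to -61.0 kcal/mol: the 3-methoxyphenyl member is lower in reaction energy by 2.1 kcal/mol. Subtracting the 3-methoxyphenyl member's reaction energy from the acetoxymethyl member's gives the energy of a formal exchange: the acetoxymethyl member's reaction forwards, the 3-methoxyphenyl member's backwards. Between the gas phase and the conductor-like model of acetonitrile the shifts in reaction energy are +0.8 kcal/mol for the 3-methoxyphenyl member, +0.4 kcal/mol for the acetoxymethyl member; with its sign, the difference is +2.5 kcal/mol before and +2.1 kcal/mol after the change, 0.4 kcal/mol apart. For 333 pairs from 229 reactions of the class, signs aside, the median is 0.9 kcal/mol for a reaction energy's shift and 0.4 kcal/mol for a difference's change, and 1.1 kcal/mol bounds the change in eight pairs out of ten; of 217 pairs with a lower member in the gas phase, that member is still the lower in the conductor-like model of acetonitrile in 196, the other one in 1, and the call is too close in 20; this pair was itself counted. Given a further pair from this class, the difference in the gas phase serves as the estimate in the conductor-like model of acetonitrile, to within 1.1 kcal/mol eight times out of ten; the ranking is kept in 196 of 217 ranked pairs; single reaction energies are shifted at least twice as much, 0.9 kcal/mol against 0.4 kcal/mol in the median; the 1.1 kcal/mol reflects how the differences scatter, not how accurate the continuum model is. Carried over unchanged, this pair's difference would be off by 0.4 kcal/mol, within the 1.1 kcal/mol allowed; in the gas phase as in the conductor-like model of acetonitrile, the lower reaction energy belongs to the 3-methoxyphenyl member.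

How often such an estimate holds was counted on some computed cases of the class; for further cases it may hold less often.

The gas-phase reaction energies are better taken from ωB97M-V/def2-TZVP, which on the same geometries gives -56.5 kcal/mol for the 3-methoxyphenyl member and -56.4 kcal/mol for the acetoxymethyl member. By those values the two reaction energies are too close to rank. In acetonitrile, by the same solvent shifts as above, they become -55.7 kcal/mol for the 3-methoxyphenyl member and -56.0 kcal/mol for the acetoxymethyl member, so there the two reaction energies are too close to rank.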